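`C1CC1/[CH:5]=[S+:6]/[O-:3].C[C:8]#[C:2]c1ccoc1>>C[C:8]1=[C:2](c2ccoc2)[O:3][S:6][C@@H:5]1C1CC1`

`N#CC/[CH:5]=[S+:6]/[O-:3].C[C:8]#[C:2]c1ccoc1>>C[C:8]1=[C:2](c2ccoc2)[O:3][S:6][C@H:5]1CC#N`

As drawn, from left to right, either reaction is a 1,3-dipolar cycloaddition of a sulfine (a thiocarbonyl oxide) to an alkyne.

The single change between the two structures lies on C5, the carbon of the sulfine: the cyclopropyl member has a cyclopropyl ring joined there through one ring carbon, and the cyanomethyl member has a cyanomethyl group, a methylene carbon carrying a cyano group. That group sits directly on C5, an atom that gains a bond. In each sulfine, C5 also bears one hydrogen and is double-bonded to S6, which carries a formal positive charge, and S6 is joined to O3, which carries a formal negative charge. The alkyne is the same in both members: C8 bears a methyl group, C2 bears a furan ring joined through a ring carbon, and C8-C2 is the triple bond. Two bonds form, C5-C8 and O3-C2, and no drawn bond breaks. C5-S6 drops to a single bond, and C8-C2 is a double bond in the product. Each product holds a ring of five atoms, running C5, C8, C2, O3, S6, with sulfur and oxygen adjacent. C8 keeps its methyl group, C2 its furan ring, and C5 its hydrogen and the varied group.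

One set of geometries, from the gas phase, serves both media; which barrier is the lower is said only for gaps over 1.0 kcal/mol; the barriers are told in electronic energy, all of them at B3LYP-D3(BJ)/def2-SVP; the two barriers have one kind of zero: the separated molecules.

The barriers in the gas phase are 14.0 kcal/mol for the cyclopropyl member and 12.2 kcal/mol for the cyanomethyl member, a gap of 1.8 kcal/mol with the cyanomethyl member as the lower.

In a conductor-like polarizable continuum model of toluene the barrier is 15.7 kcal/mol for the cyclopropyl member and 13.6 kcal/mol for the cyanomethyl member; the gap is 2.1 kcal/mol, and the lower barrier is the cyanomethyl member's.

The change from the gas phase to the conductor-like model of toluene moves the cyclopropyl member's barrier by +1.7 kcal/mol and the cyanomethyl member's by +1.4 kcal/mol; taken as the cyanomethyl member's barrier less the cyclopropyl member's, the gap is -1.8 kcal/mol in the gas phase and -2.1 kcal/mol in the conductor-like model of toluene, a move of 0.3 kcal/mol.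

Taking the counted pairs of the class together, 562 pairs of 457 reactions, barriers move by 1.6 kcal/mol in the median, gaps by 0.2 kcal/mol, each taken without its sign; in eight of ten pairs the gap moves by 0.5 kcal/mol at most; among the 276 pairs with a called gap in the gas phase the order is the same in the conductor-like model of toluene for 243, the other way round for none and too close to call for 33; the count holds this pair too.

When a further pair of the class is taken up, the gap in the gas phase stands for the gap in the conductor-like model of toluene, give or take 0.5 kcal/mol in eight cases of ten; against a gap's 0.2 kcal/mol, a barrier's own median move is 1.6 kcal/mol: twice as much or more; none of these numbers says how accurate the continuum model is.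

For this pair the gap's move is 0.3 kcal/mol: within the 0.5 kcal/mol of eight in ten; and the order stands: the lower barrier is the cyanomethyl member's in the gas phase and in the conductor-like model of toluene.

How often such an estimate holds was counted on some computed cases of the class; for further cases it may hold less often.

The def2-SVP basis is too small for the bonds of oxidised sulfur. The gas-phase barriers are better taken from ωB97M-V/def2-TZVP, which on the same geometries gives 24.0 kcal/mol for the cyclopropyl member and 22.4 kcal/mol for the cyanomethyl member.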